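What barrier and what reaction energy does each level of theory give for the step `C/[N+:8]([O-:7])=[CH:9]/C1CC1.C[C:6]#[C:2]c1ccoc1>>C[N:8]1[O:7][C:6](C)=[C:2](c2ccoc2)[C@@H:9]1C1CC1`?

The bonds change in a ring of five atoms: at the saddle point, the reacting atoms C9, N8, O7, C6 and C2 form that ring. The step drawn here, read from left to right, is a 1,3-dipolar cycloaddition of a nitrone to an alkyne. On the left, C9 bears the cyclopropyl group and a hydrogen and is double-bonded to N8. N8 bears a methyl group and O7, with a positive formal charge on N8 and a negative one on O7. In the other molecule, C2-C6 is a triple bond, with the furan ring on C2 and a methyl group on C6. Two bonds form, C9-C2 and O7-C6. C9-N8 drops to a single bond, and C2-C6 drops to a double bond. On the right, both formal charges are gone, and the furan ring and the methyl group stay on C2 and C6.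

The saddle point and the minima on both sides were optimised at B3LYP-D3(BJ)/def2-SVP, and every other level is a single point on those structures. How high is the barrier at each level? What reaction energy does each level give? And how far does each barrier lie from the one at the geometry's own level?

Unless something else is named, barriers are counted from the separated molecules and given in electronic energy, in the gas phase, at B3LYP-D3(BJ)/def2-SVP. The calculation gives the step a barrier of 9.7 kcal/mol above the separated molecules, in electronic energy at B3LYP-D3(BJ)/def2-SVP in the gas phase. The single point with the Minnesota-type name in the list of levels is taken next, and it yields a barrier of 16.3 kcal/mol above the separated molecules, in electronic energy at M06-2X/def2-TZVP//B3LYP-D3(BJ)/def2-SVP in the gas phase. The next single point yields a barrier of 15.1 kcal/mol above the separated molecules, in electronic energy at ωB97X-D/6-311+G(d,p)//B3LYP-D3(BJ)/def2-SVP in the gas phase. The last one, on the same structures, yields a barrier of 11.9 kcal/mol above the separated molecules, in electronic energy at ωB97X-D/def2-SVP//B3LYP-D3(BJ)/def2-SVP in the gas phase.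

Now the reaction energies, in the same order of levels. The step starts with a reaction energy of -48.7 kcal/mol between the separate, relaxed molecules of the two sides, in electronic energy at B3LYP-D3(BJ)/def2-SVP in the gas phase. The next single point yields a reaction energy of -46.0 kcal/mol between the separate, relaxed molecules of the two sides, in electronic energy at M06-2X/def2-TZVP//B3LYP-D3(BJ)/def2-SVP in the gas phase. After it comes a reaction energy of -48.2 kcal/mol between the separate, relaxed molecules of the two sides, in electronic energy at ωB97X-D/6-311+G(d,p)//B3LYP-D3(BJ)/def2-SVP in the gas phase. The list closes with a reaction energy of -54.8 kcal/mol between the separate, relaxed molecules of the two sides, in electronic energy at ωB97X-D/def2-SVP//B3LYP-D3(BJ)/def2-SVP in the gas phase.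

There remains the distance of each barrier from the geometry's own level, taken once more in the same order. For the first single point, in electronic energy in the gas phase, the change from B3LYP-D3(BJ)/def2-SVP to M06-2X/def2-TZVP//B3LYP-D3(BJ)/def2-SVP raises the barrier, counted from the separated molecules, by 6.6 kcal/mol. For the second, in electronic energy in the gas phase, the change from B3LYP-D3(BJ)/def2-SVP to ωB97X-D/6-311+G(d,p)//B3LYP-D3(BJ)/def2-SVP raises the barrier, counted from the separated molecules, by 5.4 kcal/mol. For the third, in electronic energy in the gas phase, the change from B3LYP-D3(BJ)/def2-SVP to ωB97X-D/def2-SVP//B3LYP-D3(BJ)/def2-SVP raises the barrier, counted from the separated molecules, by 2.2 kcal/mol.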